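Which bonds have to be made and broken in the step `COC(=O)[C:4]1=[CH:3][C@@H:2]2[C:11](=O)[O:10][C@H:5]1[C:9](CO)=[CH:8]2>>COC(=O)[c:4]1[cH:3][cH:2][cH:8][c:9](CO)[cH:5]1.O=[C:11]=[O:10]`, and what stands on each side of it?

As drawn, from left to right, this step is a retro-Diels-Alder loss of carbon dioxide from the bicyclic adduct of a 2-pyrone and an alkyne.

C2-C11 and C5-O10 are the two bonds that have to break, and the drawing makes no link between atoms that stood apart in the reactant. The reactant is one bicyclic molecule with C2 and C5 as its bridgeheads. Three bridges join them: C3 and C4, joined by a carbon-carbon double bond; C8 and C9, joined by another; and the lactone bridge of C11 and O10, in which C11 also carries the carbonyl oxygen. Each bridgehead carries one hydrogen. The methyl ester group stands on C4 and the hydroxymethyl group on C9.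

The product side holds two molecules. One is carbon dioxide, made of C11, O10 and the former carbonyl oxygen, and in it O10-C11 rises to a double bond. The other is a methyl benzoate that carries a hydroxymethyl group, and its benzene ring consists of C2, C3, C4, C5, C8 and C9. C2-C3, C2-C8, C4-C5 and C5-C9, single in the reactant, gain double-bond character in that ring. C3-C4 and C8-C9, double in the reactant, become benzene ring bonds too. The ester and hydroxymethyl groups stand meta to each other on the ring, with C5 as the ring carbon between C4 and C9.

Each reaction energy is the difference between the separate, relaxed molecules of the two sides: what the product side has, less what the reactant side has; the geometries, the harmonic frequencies and the energies all come from one level, B3LYP-D3(BJ)/def2-SVP in the gas phase; in this class one molecule becomes two. For this step the calculation gives a reaction energy of -46.6 kcal/mol in electronic energy and of -48.8 kcal/mol with zero-point energy: its correction is -2.2 kcal/mol. The correction is a change in zero-point energy, the energy that every vibration keeps even at absolute zero: two molecules made from one have fewer vibrations together than the one had. Over all 8,144 computed steps in which one molecule becomes two, whatever their class, none larger than 24 non-hydrogen atoms, -3.8 kcal/mol is the median correction, and from -5.0 kcal/mol to -2.4 kcal/mol lie four in five; where no class is known, take 3.8 kcal/mol off the electronic reaction energy and keep a margin of 1.4 kcal/mol. Within the class, over 367 counted steps, the correction has its median at -2.1 kcal/mol; -2.4 kcal/mol to -1.6 kcal/mol holds four of five; this step's own correction lies inside that range. With the class known, take 2.1 kcal/mol off a further step's electronic reaction energy to get the one with zero-point energy, with a margin of 0.5 kcal/mol, that range's farthest reach from its median; the two margins come from how far the corrections scatter; the error of the level itself is in neither. For this step the coarser estimate is -50.4 kcal/mol, the computed value -48.8 kcal/mol: 1.6 kcal/mol away, outside the coarser rule's margin of 1.4 kcal/mol. By the class's rule the estimate is -46.6 kcal/mol less 2.1 kcal/mol, or -48.7 kcal/mol: a gap of 0.1 kcal/mol to the computed -48.8 kcal/mol, inside that rule's margin of 0.5 kcal/mol; the nearer estimate is the class's.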